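`[CH2:7]=[CH:1][CH:6]=[CH2:5].FC[CH:4]=[O:3]`

The ring to keep in view has six atoms: C7, C1, C6, C5, O3 and C4, all labelled in `[CH2:7]=[CH:1][CH:6]=[CH2:5].FC[CH:4]=[O:3]>>FC[C@@H:4]1[CH2:7][CH:1]=[CH:6][CH2:5][O:3]1`. Reading round it, the diene `[CH2:7]=[CH:1][CH:6]=[CH2:5]` offers its two end carbons, C7 and C5, and the aldehyde `[O:3]=[CH:4]CF` offers C4 and O3. C7-C4 forms and C5-O3 forms. C4-O3 drops to a single bond, C7-C1 and C6-C5 each drop to a single bond, and C1-C6 rises to a double bond. At the transition state the reacting atoms make this ring, endo in both members.

Now the one change: the diene becomes `[CH2:7]=[CH:1]/[CH:6]=[CH:5]/C1CC1`, with a cyclopropyl group in place of a hydrogen on C5. The aldehyde stays as it was, and the whole reaction reads `C1CC1/[CH:5]=[CH:6]/[CH:1]=[CH2:7].FC[CH:4]=[O:3]>>FC[C@H:4]1[CH2:7][CH:1]=[CH:6][C@@H:5](C2CC2)[O:3]1`. C5 is itself a reacting atom, one end of the new C5-O3 bond, and the group sits directly on it. C7, at the other end of the diene, carries only hydrogens in both members.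

Open points for later me: what happens to the barrier? How long is C5-O3 at each transition state? What about C7-C4, across the ring? Where does charge sit on the reacting atoms?

Convention for the energies: unless the sentence names something else, read every energy as electronic energy at ωB97M-V/def2-TZVP on geometries from B3LYP-D3(BJ)/def2-SVP in the gas phase and every barrier as measured from the separated molecules. On to the barrier itself: going from the hydrogen member to the cyclopropyl member lowers the barrier in electronic energy above the separated molecules at ωB97M-V/def2-TZVP//B3LYP-D3(BJ)/def2-SVP in the gas phase by 4.1 kcal/mol, from 22.3 kcal/mol to 18.2 kcal/mol.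

One note for the transition states: the bond orders are of Wiberg's kind, in the IAO basis and the charges are IAO charges, at B3LYP-D3(BJ)/def2-SVP. Start with the bond at the substituted carbon, where the optimised structures show that C5-O3 at the transition state of the hydrogen member, 2.06 Å, is shorter than that bond at the transition state of the cyclopropyl member, 2.20 Å. Across the ring, C7-C4 at the transition state of the hydrogen member, 2.03 Å, is longer than that bond at the transition state of the cyclopropyl member, 1.93 Å. Within the cyclopropyl member, at the transition state of the cyclopropyl member, C7-C4 is further along than C5-O3. Placing each saddle point along its path, the transition state of the hydrogen member is central and the transition state of the cyclopropyl member is early.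

Now the charges on the two atoms of the bond at the group. On the carbon, the charge on C5 at the transition state of the hydrogen member, -0.13 e, is more negative than that at the transition state of the cyclopropyl member, 0.02 e. On the oxygen, the charge on O3 at the transition state of the cyclopropyl member, -0.51 e, is more negative than that at the transition state of the hydrogen member, -0.45 e. For the other pair of reacting atoms, the two members are about the same in the charge on C7 and the charge on C4, all at the transition state.

As for where the step ends, the reaction energy in electronic energy between the separate, relaxed molecules of the two sides at ωB97M-V/def2-TZVP//B3LYP-D3(BJ)/def2-SVP in the gas phase for the hydrogen member, -29.8 kcal/mol, and that for the cyclopropyl member, -30.1 kcal/mol, are about the same.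

And the C7-C4 distance at the transition state: does it go along with the barrier?

In this pair the lower barrier in electronic energy above the separated molecules at ωB97M-V/def2-TZVP//B3LYP-D3(BJ)/def2-SVP in the gas phase goes with the shorter C7-C4 distance at the transition state.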